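Look at the drawing with me: `O=[c:3]1[o:2][n:9][c:7]([CH2:6]c2cccc(F)c2)[o:4]1>>O=[C:3]=[O:2].Fc1cccc([CH2:6][N:9]=[C:7]=[O:4])c1`. As drawn, from left to right, this step is a loss of carbon dioxide from a dioxazolone to an isocyanate (the Lossen type).

What sits on the reacting atoms? C3 carries a carbonyl oxygen outside the ring, and C7 carries the methylene carbon C6, which bears a phenyl ring with a fluorine in the meta position. What is the molecule on the left? It is a five-membered ring built from two oxygens, one nitrogen and two carbons. Around that ring, C3 is bonded to O2 and O4, O2 to N9, N9 by a double bond to C7, and C7 to O4.

And on the right? You have two molecules. One is carbon dioxide, with C3 between O2 and the carbonyl oxygen. The other is the isocyanate, in which C6, N9, C7 and O4 are linked in a chain, with the fluorophenyl ring on C6.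

Which bonds are gone? C6-C7, N9-O2 and C3-O4 break. Which bond is new? C6-N9 forms, as C6 passes from C7 to N9. Now look at two bonds that remain between the same atoms: C7-O4 rises to a double bond, and O2-C3 rises to a double bond.

All energies are electronic energies in the gas phase; reaction energies are differences between the separate, relaxed molecules of the two sides; the geometries come from B3LYP-D3(BJ)/def2-SVP and stay the same at both levels. This step's reaction energy is -42.4 kcal/mol at B3LYP/def2-SVP and -38.7 kcal/mol at B3LYP-D3(BJ)/def2-SVP: the reaction energy shifts by +3.7 kcal/mol. For this class (256 counted steps), the median shift is +3.5 kcal/mol and eight of ten fall between +3.2 kcal/mol and +4.2 kcal/mol; this step, one of those counted, lies inside that span. On a further step of the class, the class's rule gives its reaction energy at B3LYP-D3(BJ)/def2-SVP as the one at B3LYP/def2-SVP plus 3.5 kcal/mol, allowing 0.7 kcal/mol, as far as that span reaches from the median; it is the shift's spread that the margin measures: how near either level comes to the true value is another matter. On this step: -42.4 kcal/mol plus 3.5 kcal/mol gives -38.9 kcal/mol; at B3LYP-D3(BJ)/def2-SVP the calculation gives -38.7 kcal/mol, a gap of 0.2 kcal/mol, inside the margin.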